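What changes at sulfur and silicon in this step, and how high is its barrier?

Let us start from the drawing and read off which groups sit at the reacting atoms: `COc1ccc(C[S@H+:3][Si-:4](C)C)cc1>>COc1ccc(C[S:3][SiH:4](C)C)cc1`.

The step drawn here, read from left to right, is a shift of a hydrogen from sulfur to silicon in the Lewis adduct of a silylene with a single thiol molecule, the second half of the insertion into the S-H bond, computed in the gas phase.

In the reactant, S3 carries three partners: H3, Si4 and a methylene carbon. That methylene carbon links S3 to a benzene ring, and a methoxy group stands on the ring para to the methylene carbon. S3 bears a formal positive charge. Si4 bears a formal negative charge, and its partners are S3 and two methyl groups, with no hydrogen on it. Between the two sides of the drawing, one hydrogen changes its partner: the S3-H3 bond breaks, and the Si4-H3 bond forms. The product is neutral as drawn, with no formal charge on either atom. S3 has two partners there, the methylene carbon and Si4. Si4 has four: S3, the former H3 and the two methyl groups.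

One level serves throughout, B3LYP-D3(BJ)/def2-SVP, and the energies are electronic; a solvent model enters by single points alone, on the geometries optimised in the gas phase; each barrier stands above the reactant at its lowest located minimum.

In the gas phase this step's barrier is 12.5 kcal/mol; in a conductor-like polarizable continuum model of toluene it is 14.0 kcal/mol; the shift with the change of medium is +1.5 kcal/mol.

In the class as counted, 141 steps, this change of medium moves the barrier by +2.0 kcal/mol in the median; +1.5 kcal/mol to +2.4 kcal/mol covers eight of ten steps; this step is one of the counted; it lies at the lower edge of that span.

Turning to a further step of this class, the estimate of the barrier in the conductor-like model of toluene is the value in the gas phase plus 2.0 kcal/mol, the margin being 0.5 kcal/mol (so far does the span reach from its median); that margin is on the change of medium alone.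

Worked through for this step, 12.5 kcal/mol plus 2.0 kcal/mol equals 14.5 kcal/mol, and the calculation in the conductor-like model of toluene has 14.0 kcal/mol, and that leaves 0.5 kcal/mol, inside the margin; had nothing been added, 1.5 kcal/mol would lie between the two.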